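A: Which groups sit next to the metal?

B: Here is the step: `[Au+:5]<-1(<-[P:4](C2CCCCC2)(C2CCCCC2)c2c(-c3c(cccc3OC)OC)cccc2)<-[C:3](C)#[C:2]1c1c([NH2:1])cc(=O)n([C@@H]2C=C(CO)[C@@H](O)[C@H]2O)c1>>[Au:5]([C:2]1=[C:3](C)[NH2+:1]c2c1cn([C@H]1[C@H](O)[C@@H](C(CO)=C1)O)c(c2)=O)<-[P:4](c1c(cccc1)-c1c(OC)cccc1OC)(C1CCCCC1)C1CCCCC1`. At the start Au5 holds a dimethoxybiphenylyl dicyclohexylphosphine. Beside P4, the gold holds the alkyne C2-C3 side-on. C3 carries a methyl group and C2 carries a pyridone ring. The amino group N1 sits on the ring carbon next to the one bearing C2, and the ring nitrogen carries a cyclopentene ring with hydroxyl groups and a hydroxymethyl group.

A: What kind of step is this?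

B: The step is the attack of an ortho heteroatom on an aryl alkyne bound to gold. As drawn, C3-N1 forms, and Au5-C3 breaks. The new five-membered ring contains N1, C3 and C2 and is fused to the pyridone, while the gold stays on C2 and N1 keeps both its hydrogens. Energies and geometries were computed with a neural network potential named OrbMol v2. The whole carries a single positive charge, and no counterion was included.

A: What did the forecaster have to work with, and how did it reason?

B: The forecaster was given the structures, the type of step, the method and a remark on the start, but no number. The forecaster took the electron-rich phosphine and the dimethoxyaryl ring leaning over the gold to leave a moderately electrophilic cation that still polarised the alkyne well. It reasoned that the methyl group on C3 could hold positive charge and, mistakenly, that the electron-rich pyridone ring on C2 would slip the metal toward C2, opening C3 to attack; a donor ring on C2 by itself favours slippage toward C3. It judged N1 a weak nucleophile, its lone pair being delocalised into the pyridone carbonyl, though it wrongly thought that same push would stabilise the developing ammonium; the push is in fact lost as the lone pair forms the new bond. It traced the barrier to the bending of the rigid aryl alkyne for the endo closure and to the loss of amine conjugation as nitrogen pyramidalised. It weighed a strong gold-vinyl bond and what it mistook for an aromatic-like fused pyrrole (N1 has no lone pair left to make that ring aromatic) against an acidic ammonium left with no base, and it expected only a limited release of energy. It pictured a fairly early to central saddle point, with slippage running ahead of bond formation.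

A: What did the calculation give for the energies?

B: OrbMol v2 was fitted to ωB97M-V/def2-TZVPD; a small network trained at that level on like steps corrected the electronic energies. Zero-point energy is left out of the electronic energies. Gas-phase electronic energy is meant, counted from the starting minimum. The step faces a 20.9 kcal/mol barrier. The barrier is that of one initial conformer. The end lies 6.5 kcal/mol above the start. On the barrier the forecaster offered 14.0 kcal/mol, which is 6.9 kcal/mol too low. The guess for end minus start, -9.0 kcal/mol, ended up 15.5 kcal/mol too low.

A: How does the gold move along the alkyne?

B: Au5-C2 runs from 2.30 Å at the start to 2.10 Å at the saddle point and to 2.06 Å at the end. The angle Au5-C2-C3 reads 113° at the saddle, against 74° at the start and 131° at the end.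

A: And the alkyne itself, and the phosphine?

B: C2-C3 goes from 1.22 Å at the start to 1.26 Å at the saddle and to 1.33 Å at the end. Au5-P4 is 2.31 Å at the start, 2.30 Å at the transition state and 2.31 Å at the end. The angle P4-Au5-C2 runs from 173° in the transition structure to 175° at the end.

A: What about the bonds that the step makes and breaks?

B: At the transition state C3-N1 is 2.21 Å, at the end 1.54 Å. On C3-N1 in the transition structure the forecaster offered 2.02 Å, which is 0.19 Å too short. Au5-C3 passes from 2.29 Å at the start to 2.84 Å in the transition structure and to 3.10 Å at the end. On Au5-C3 at the saddle the forecaster said 2.70 Å, which is 0.14 Å too short.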